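`CC(C)(C)c1ccc[n:6][c:2]1[N:3]=[N+:9]=[N-:4]`

Note to self on what "the barrier" means, worked through on one azide.

Start with the drawing. A pyridine ring carries the azide group on C2. C2 has two ring neighbours that matter here: the ring nitrogen N6 on one side and, on the other, the ring carbon that bears a tert-butyl group. The azide chain runs from N3, attached to C2, through the central N9 to the terminal N4.

The reaction as drawn: `CC(C)(C)c1ccc[n:6][c:2]1[N:3]=[N+:9]=[N-:4]>>CC(C)(C)c1ccc[n:6]2[c:2]1[n:3][n:9][n:4]2`.

As drawn, from left to right, this step is an azide-tetrazole ring closure.

Reading the two sides against each other, N4 has to reach N6, and the new bond N6-N4 forms. The product has a five-membered ring fused to the six-membered ring. The tert-butyl group stays on its carbon in the drawing.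

Two questions for this step. How high does the saddle point stand above the open azide? And when I write "the barrier", which number do I mean: where does it go, and in which direction, as I move from the bare electronic energy through the other kinds of energy?

Conventions for these notes: the level is ωB97M-V/def2-TZVP//B3LYP-D3(BJ)/def2-SVP in the gas phase and the energies are given in electronic energy, unless something else is named; a barrier is counted from the reactant at its lowest located minimum.

Begin with the bare surface, where the calculation finds a barrier in electronic energy above the reactant at its lowest located minimum at ωB97M-V/def2-TZVP//B3LYP-D3(BJ)/def2-SVP in the gas phase that comes to 18.3 kcal/mol.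

With zero-point energy included, the step has a barrier in electronic energy with zero-point energy above the reactant at its lowest located minimum at ωB97M-V/def2-TZVP//B3LYP-D3(BJ)/def2-SVP in the gas phase that comes to 17.8 kcal/mol. For that same move, going from electronic energy to electronic energy with zero-point energy at B3LYP-D3(BJ)/def2-SVP in the gas phase moves the barrier, counted from the reactant at its lowest located minimum, by 0.5 kcal/mol, which counts as about the same.

The enthalpy of activation is the enthalpy of the saddle point minus the enthalpy of the reactant, with zero-point and thermal energy counted in both.

Next comes a barrier in enthalpy above the reactant at its lowest located minimum at ωB97M-V/def2-TZVP//B3LYP-D3(BJ)/def2-SVP in the gas phase that comes to 17.2 kcal/mol. On this move, going from electronic energy to enthalpy at B3LYP-D3(BJ)/def2-SVP in the gas phase lowers the barrier, counted from the reactant at its lowest located minimum, by 1.1 kcal/mol.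

Now free energy. The harmonic treatment gives a barrier in free energy (harmonic, 1 atm) above the reactant at its lowest located minimum at ωB97M-V/def2-TZVP//B3LYP-D3(BJ)/def2-SVP in the gas phase that comes to 18.7 kcal/mol. For this kind of energy, going from electronic energy to free energy (harmonic, 1 atm) at B3LYP-D3(BJ)/def2-SVP in the gas phase moves the barrier, counted from the reactant at its lowest located minimum, by 0.3 kcal/mol, which counts as about the same.

Then I swap the treatment of the low modes. That swap brings a barrier in free energy (low modes after Grimme, 1 atm) above the reactant at its lowest located minimum at ωB97M-V/def2-TZVP//B3LYP-D3(BJ)/def2-SVP in the gas phase that comes to 18.5 kcal/mol. Here, going from electronic energy to free energy (low modes after Grimme, 1 atm) at B3LYP-D3(BJ)/def2-SVP in the gas phase moves the barrier, counted from the reactant at its lowest located minimum, by 0.2 kcal/mol, which counts as about the same.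

The standard state is the remaining switch. With harmonic modes, the step has a barrier in free energy (harmonic, 1 M) above the reactant at its lowest located minimum at ωB97M-V/def2-TZVP//B3LYP-D3(BJ)/def2-SVP in the gas phase that comes to 18.7 kcal/mol. In this case, going from electronic energy to free energy (harmonic, 1 M) at B3LYP-D3(BJ)/def2-SVP in the gas phase moves the barrier, counted from the reactant at its lowest located minimum, by 0.3 kcal/mol, which counts as about the same.

With the low modes treated as before, the calculation has a barrier in free energy (low modes after Grimme, 1 M) above the reactant at its lowest located minimum at ωB97M-V/def2-TZVP//B3LYP-D3(BJ)/def2-SVP in the gas phase that comes to 18.5 kcal/mol. Likewise, going from electronic energy to free energy (low modes after Grimme, 1 M) at B3LYP-D3(BJ)/def2-SVP in the gas phase moves the barrier, counted from the reactant at its lowest located minimum, by 0.2 kcal/mol, which counts as about the same.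

Where does the step lead, once N6-N4 has closed the ring?

The step has a reaction energy of -8.8 kcal/mol in electronic energy between the minima at the two ends of the path at ωB97M-V/def2-TZVP//B3LYP-D3(BJ)/def2-SVP in the gas phase.

It shows a reaction energy of -3.0 kcal/mol in electronic energy between the minima at the two ends of the path at B3LYP-D3(BJ)/def2-SVP in the gas phase.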